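`c1[n:2][n:5]([c:7]2c1cc(c(n2[CH3:4])=O)-c1cc(C(=O)NC2CC2)ccc1C)-[c:9]1[c:1]([Cl:3])ccc[cH:6]1`

Begin with the groups beside the moving bond, N5-C9, in this molecule: `c1[n:2][n:5]([c:7]2c1cc(c(n2[CH3:4])=O)-c1cc(C(=O)NC2CC2)ccc1C)-[c:9]1[c:1]([Cl:3])ccc[cH:6]1`. That bond joins a chlorinated benzene ring to a nitrogen in the five-membered ring of a fused bicycle. Further out, the six-membered ring of the bicycle carries a methylated benzene ring with a cyclopropyl amide, and the motion here concerns N5-C9 alone. Of the four atoms beside the axis, N2 is bare, C7 belongs to a fused ring, C6 bears a hydrogen and C1 bears a chlorine. What happens here is a biaryl-type turn through the plane. What does that turn bring together? Going through the plane brings C7 past C6 and N2 past C1. A second flat form, C7 beside C1, was left out. Now read the labels for the contacts: Cl3 sits on C1, H6 sits on C6, and H4 belongs to the methyl group on the ring nitrogen bonded to C7. A neural network potential named OrbMol v2 gave energies and structures.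

The forecaster saw flanks of very unequal weight: N2 carried only a lone pair, while the methyl group on the ring nitrogen next to C7 pointed almost straight at the aryl ring and looked like the main obstacle. At the start, the forecaster reasoned, the methyl and the chlorine both pushed the benzene ring towards a right angle with the bicycle, and weak conjugation across the bond gave little reason to flatten, though a slight tilt seemed plausible. In the flat form the forecaster let the hydrogen on C6 pass the methyl and the chlorine on C1 pass N2, and judged this the easier planar route, as chlorine never met the methyl. It still looked costly, the forecaster thought, for the hydrogen-to-methyl contact was tight and the chlorine met the lone pair on N2. The usual escape, swinging the ring away from the methyl by opening the angle at N5 towards N2, seemed blocked by the chlorine, leaving both flanks loaded at once. Methyl rotation, out-of-plane bending and some returning conjugation were credited with recovering part of the cost. On balance the forecaster settled on a substantial barrier.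

What does the turn cost? The measure is gas-phase electronic energy, from the starting minimum. The calculation gives a barrier of 23.3 kcal/mol. One starting conformer underlies the barrier. The forecast of 14.0 kcal/mol for the barrier turned out 9.3 kcal/mol too low. And the ends of the path? The end minus the start is 0.1 kcal/mol, too little to call one the lower. How does the shape move along the way? The twist of one ring against the other reads 22° in the transition structure, against about 65° before the turn and about 70° after the turn. The forecast of 78° for the twist at the start was about 13° too wide. At the saddle point the torsion C7-N5-C9-C1 comes to 145°, and the angle C7-N5-C9 keeps the value 131° from start to end. What happens at the edges of the turning ring? Where C7 passes C6, the nearest approach is H4···H6 at 1.94 Å. On the edge where N2 faces C1, the closest contact at the transition state is N2···Cl3 at 2.79 Å. And the moving bond itself? Before the turn N5-C9 is 1.42 Å, at the transition state 1.43 Å, after the turn 1.42 Å. The potential was trained to match ωB97M-V in def2-TZVPD.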